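On seeing the two structures, the forecaster thought of a dipole adding across a triple bond in a single event. Let me show you the molecules before we go on: partner A is `CC(=O)[C:7]#[N+:3][O-:6]`, which bears N3, O6 and C7, and partner B is `CC[C:2]#[C:9]C(=O)OC`, which bears C2 and C9. Read the drawing with me. C7 carries the acetyl group, C2 the ethyl group and C9 the ester group. The new bonds are C7-C2 and O6-C9, and with them a five-membered ring closes in `CCc1c(C(C)=O)noc1C(=O)OC`.

How did the reasoning go from there? The forecaster argued that the carbon end of the dipole has the bigger lobe, and it reasoned that the oxygen end would trail. It expected the acetyl group and the ester group to sharpen that difference. The carbon-carbon contact should therefore be the shorter of the two partial bonds, and the carbon-oxygen contact should be the longer. For the energy, the forecaster reasoned that two withdrawing groups, one on each molecule, would leave neither frontier gap narrow. It also thought that bending an alkyne would cost something extra. The barrier was expected to be neither that of a matched pair nor prohibitive. Since both partial bonds should remain long against their final lengths, the forecaster concluded that the saddle point would come early.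

Now to the calculation, geometry first. What does the five-atom ring of reacting atoms look like at the top? The optimised saddle point has a C7-C2 distance of 2.21 Å at the transition state. The forecast of 2.18 Å for C7-C2 was 0.03 Å too short, which counts as a hit. The other contact comes out as an O6-C9 distance of 2.43 Å. On this second distance, the forecast of 2.42 Å for O6-C9 was 0.01 Å too short, which counts as a hit. For scale, the finished ring shows a C7-C2 distance of 1.44 Å at the product end of the path and an O6-C9 distance of 1.36 Å.

How far have the bonds come by another yardstick? A word on conventions: the bond orders are of Wiberg's kind, in the IAO basis and the charges are IAO charges, at B3LYP-D3(BJ)/def2-SVP. By that count, C7-C2 has made 23% of its change in bond order at the transition state, and O6-C9 has made 14% of its change in bond order. You can also keep in mind that on average the two forming bonds stand at 18% of their change in bond order. As to where the saddle point lies along the path, the blind forecast that the transition state would be early holds: the saddle point is early.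

What does it cost each molecule to reach this shape? You need the energy convention now: the level is ωB97M-V/def2-TZVP//B3LYP-D3(BJ)/def2-SVP in the gas phase and the energies are given in electronic energy, unless something else is named; a barrier is counted from the complex of the two partners. Splitting the energy at the saddle point into its parts, you find that the electronic distortion energy of partner B at B3LYP-D3(BJ)/def2-SVP in the gas phase, 7.3 kcal/mol, is smaller than that of partner A, 16.1 kcal/mol. Against this stands an electronic interaction energy of -15.2 kcal/mol between the two distorted partners at the transition state at B3LYP-D3(BJ)/def2-SVP in the gas phase.

And how high is the climb itself? Here the computed answer is a barrier of 20.8 kcal/mol in electronic energy above the complex of the two partners at ωB97M-V/def2-TZVP//B3LYP-D3(BJ)/def2-SVP in the gas phase. The blind forecast of 15.5 kcal/mol for the barrier in electronic energy above the complex of the two partners at ωB97M-V/def2-TZVP//B3LYP-D3(BJ)/def2-SVP in the gas phase was 5.3 kcal/mol too low.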